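`CC[C:4]1=[CH:2][S:3][C:5](C)(C)[CH:7]=[CH:8]1>>CC/[C:4]([CH:2]=[S:3])=[CH:8]/[CH:7]=[C:5](C)C`

`CC(C)O[C:4]1=[CH:2][S:3][C:5](C)(C)[CH:7]=[CH:8]1>>CC(C)O/[C:4]([CH:2]=[S:3])=[CH:8]/[CH:7]=[C:5](C)C`

Taken from left to right as drawn, each of the two reactions is a six-electron ring opening of a 2H-thiopyran, in which the bond from sulfur to the saturated ring carbon breaks, to an open-chain thiocarbonyl compound with a cis middle double bond.

The single change between the two structures is the group on C4: an ethyl group in the ethyl member, and an isopropoxy group, attached through its oxygen atom, in the isopropoxy member. Each left-hand side is a six-membered ring of five carbon atoms and one sulfur atom. In this ring, S3 is bonded to C2 and to the saturated carbon C5, which carries two methyl groups, and the double bonds are C4-C2 and C7-C8. Each right-hand side is an open chain, with the thiocarbonyl unit of C2 and S3 at one end and C5 with its two methyl groups at the other. In both members, the S3-C5 bond breaks. S3-C2, C5-C7 and C8-C4 each rises to a double bond. C7-C8 and C4-C2 each drops to a single bond. On the left-hand side, the changed group sits on C4, an atom whose bonds change, with C2 lying between C4 and S3, and C8 and C7 lying between C4 and C5. On the right-hand side, the group is again on C4, which is joined to the thiocarbonyl carbon C2 and double-bonded to C8.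

Only the kind of energy changes; level and medium stay B3LYP-D3(BJ)/def2-SVP and the gas phase; either member's reaction energy is a difference between the reactant and the product, each at its lowest located minimum: right-hand side less left-hand side; lower means more negative or less positive, and a lower member is named only where the two differ by more than 1.0 kcal/mol; the structures of reactants and products were optimised once, at B3LYP-D3(BJ)/def2-SVP, and their harmonic frequencies come from that level too; the conditions behind a free energy are an ideal gas at 1 atm for each molecule, and 298.15 K. In electronic energy, 10.5 kcal/mol is computed as the reaction energy of the ethyl member, 12.5 kcal/mol as that of the isopropoxy member: the ethyl member is lower in reaction energy by 2.0 kcal/mol. Taken in free energy, the reaction energy is 7.7 kcal/mol in the ethyl member's case and 9.3 kcal/mol in the isopropoxy member's; the difference comes to 1.6 kcal/mol, and the lower value belongs to the ethyl member. Subtracting the ethyl member's reaction energy from the isopropoxy member's gives the energy of a formal exchange: the isopropoxy member's reaction forwards, the ethyl member's backwards. As the kind of energy changes, the ethyl member's reaction energy shifts by -2.8 kcal/mol, the isopropoxy member's by -3.2 kcal/mol; the difference was +2.0 kcal/mol and becomes +1.6 kcal/mol: a change of 0.4 kcal/mol. For 222 counted pairs from 205 reactions of the class, 0.3 kcal/mol is the median size of a difference's change, 2.8 kcal/mol that of a reaction energy's shift; in eight pairs out of ten the change is 0.6 kcal/mol or less; ranking is possible in electronic energy for 181 pairs: in free energy the ranking comes out the same in 171, opposite in none, too close to call in 10; the pairs counted for the class include this pair. In the case of one more pair from this class, the difference in electronic energy serves as the estimate in free energy, to within 0.6 kcal/mol eight times out of ten; the ranking is kept in 171 of 181 ranked pairs; for a single reaction energy the median shift is 2.8 kcal/mol: at least twice a difference's 0.3 kcal/mol; whether the harmonic treatment is right in itself, these counts do not say. Carried over unchanged, this pair's difference would be off by 0.4 kcal/mol, within the 0.6 kcal/mol allowed; in electronic energy as in free energy, the lower reaction energy belongs to the ethyl member.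

How often such an estimate holds was counted on some computed cases of the class; for further cases it may hold less often.

On the same geometries the more reliable ωB97M-V/def2-TZVP gives electronic reaction energies of +17.5 kcal/mol for the ethyl member and +20.7 kcal/mol for the isopropoxy member.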